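Student: How does the carbamoyl group in `N/N=C(\O)CC(N)=O` get from carbon to nitrogen, and how high is the hill on the way?

Start with what the drawing shows. In the labelled reactant `N/[N:8]=[C:3](\O)[CH2:9][C:6](N)=O`, C3 carries a hydroxyl group, is doubly bonded to N8 and singly bonded to the methylene carbon C9. N8 bears an amino group. C9 is joined to C6, the carbonyl carbon of a primary amide. In the product `N[N:8]([C:6](N)=O)[C:3](O)=[CH2:9]`, C6 sits on N8, and C9 has become a terminal methylene carbon. The bookkeeping is short. N8-C6 forms. C6-C9 breaks. C3-C9 rises to a double bond, and N8-C3 drops to a single bond. The reacting atoms N8, C3, C9 and C6 make up a ring of four atoms at the transition state.

What would one expect from the structures alone? The forecaster pictured a shift of the carbamoyl carbon across the three-atom unit from C9 to N8. It reasoned that a tight four-membered arrangement should be costly, but that the carbonyl group of the migrating carbon and the lone pair on N8 could ease the passage. The forecaster thought that the hydroxyl and amino groups would support the loosened fragment as it slides across. The forecaster concluded that the barrier should be high yet passable. It reasoned that the carbon-carbon link should be the weaker one, and that the new link to nitrogen could form only once C6 had lifted off C9, so the breaking was expected to run ahead of the forming. The forecaster pictured C6 bridging both ends at the saddle, so the transition state should be central. The whole motion was expected to pass in one stage.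

Now walk along the path. Two conventions are needed for that: what follows is electronic energy at B3LYP-D3(BJ)/def2-SVP in the gas phase wherever nothing else is named, with each barrier counted from the minimum at the reactant end of the path, and bond orders are Wiberg bond orders in the IAO basis and charges are IAO charges.

Look at the migrating carbon and its two partners on the way up: 25% into the stretch of the path in which the bonds change, the electronic energy at B3LYP-D3(BJ)/def2-SVP in the gas phase stands at 50.1 kcal/mol above the minimum at the reactant end of the path; N8-C6 is 1.82 Å long (bond order 0.37), C6-C9 is 1.68 Å long (0.82).

Where is the top? In the calculation, the transition state comes at 42% of the stretch of the path in which the bonds change. The hill itself is a barrier in electronic energy above the minimum at the reactant end of the path at B3LYP-D3(BJ)/def2-SVP in the gas phase that comes to 59.1 kcal/mol. A second energy evaluation on the same geometries yields a barrier in electronic energy above the minimum at the reactant end of the path at ωB97M-V/def2-TZVP//B3LYP-D3(BJ)/def2-SVP in the gas phase that comes to 58.6 kcal/mol. The blind forecast of 37.0 kcal/mol for the barrier in electronic energy above the minimum at the reactant end of the path at B3LYP-D3(BJ)/def2-SVP in the gas phase was 22.1 kcal/mol too low.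

As to the place of the saddle, the blind forecast that the transition state would be central holds: judged by how far the bond changes have come, the transition state is central.

Next, the two bonds to C6. For the new one, N8-C6 is half changed at 33% of the stretch of the path in which the bonds change, and for the old one, C6-C9 is half changed at 43% of that stretch. Turning to the sequence: the blind forecast that C6-C9 would change before N8-C6 along the path has the numbers leaning against it: they put N8-C6 ahead, though not by enough on every measure for a firm call.

Beyond the top, look once again at C6 and its two partners: 75% into the stretch of the path in which the bonds change, the electronic energy at B3LYP-D3(BJ)/def2-SVP in the gas phase stands at 22.2 kcal/mol above the minimum at the reactant end of the path; N8-C6 is 1.45 Å long (bond order 0.91), C6-C9 is 2.66 Å long (0.01).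

That leaves the form of the path as a whole, where the blind forecast that the path would run in one stage holds: the path runs in one stage.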